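At first sight the forecaster reasoned that the ends of the linear molecule should carry the reaction, with carbon at one end and sulfur at the other. Drawn in full, the step is `[CH:7]#[N+:1][S-:2].CCO[CH:9]=[C:8](C)C>>CCO[C@@H:9]1[S:2][N:1]=[CH:7][C:8]1(C)C`. As drawn, from left to right, this step is a 1,3-dipolar cycloaddition of a nitrile sulfide to an alkene. Partner A is `[CH:7]#[N+:1][S-:2]`, which bears N1, S2 and C7, and partner B is `CCO[CH:9]=[C:8](C)C`, which bears C8 and C9.

Read the drawing the way you would read any scheme. In partner A, C7 carries one hydrogen and a triple bond to N1, and N1 carries S2, with the plus charge on N1 and the minus charge on S2. In partner B, C9 bears the ethoxy group and one hydrogen, and its double bond runs to C8, which bears two methyl groups. The new bonds are C7-C8 and S2-C9. C8-C9 drops to a single bond, and the C7-N1 triple bond ends as a double bond. The product is a five-membered ring.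

The forecaster expected the ethoxy group to push electron density onto C8. It reasoned that C7 should be the electrophilic end of the dipole, so C7 and C8 should be the pair with the main frontier interaction. The forecaster thought a sulfur-carbon bond to be longer by nature, so S2-C9 should stay stretched at the transition state. The two methyl groups on C8 should add some resistance and push the barrier up slightly. The forecaster argued that the match between a polar dipole and a polarized alkene should hold the barrier down. Trading two pi bonds for two sigma bonds should make the step strongly exothermic, and the forecaster concluded that the transition state should come early. Both forming bonds should then still be long. The forecaster guessed one figure for the barrier above the complex and one length for each forming bond.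

Now to the calculation, where the path runs in one stage. Take the carbon-carbon contact in the optimised structure, which has a C7-C8 distance of 2.15 Å at the transition state. The forecast of 2.25 Å for C7-C8 is 0.10 Å longer than the calculated value and counts as a hit. The sulfur end of the new ring has an S2-C9 distance of 3.15 Å. The forecast of 2.65 Å for S2-C9 is 0.50 Å shorter than the calculated value. The finished ring has a C7-C8 distance of 1.52 Å at the product end of the path and an S2-C9 distance of 1.87 Å.

How far have the bonds come? The charges are IAO charges and the bond orders are of Wiberg's kind, in the IAO basis, at B3LYP-D3(BJ)/def2-SVP. The new ring bonds carry a C7-C8 bond order of 0.31 at the transition state and an S2-C9 bond order of 0.16. The old multiple bonds stand at a C7-N1 bond order of 2.24 and a C8-C9 bond order of 1.48. C7-C8 has covered 32% of the way to its product bond order, and S2-C9 has covered 17% of the way to its product bond order. Along the path S2-C9 lags behind C7-C8. The two forming bonds have made 25% of their change in bond order on average at the transition state. The blind forecast that the transition state would be early holds: the transition state is early.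

Energies come next. Unless something else is named, an energy here is an electronic energy at ωB97M-V/def2-TZVP on geometries from B3LYP-D3(BJ)/def2-SVP in the gas phase, and a barrier is counted from the complex of the two partners. On the orbital side, the gap from the HOMO of partner B to the LUMO of partner A at B3LYP-D3(BJ)/def2-SVP, 5.0 eV, is smaller than the gap from the HOMO of partner A to the LUMO of partner B at B3LYP-D3(BJ)/def2-SVP, 7.2 eV. Charge crosses between the partners as well. Partner B has given up 0.17 e of charge at the transition state, and partner A has taken up 0.17 e of charge at the transition state.

Then comes the bill for bending the molecules. The transition state costs 12.9 kcal/mol of electronic energy to distort partner A into its transition-state shape at B3LYP-D3(BJ)/def2-SVP in the gas phase. It also costs 6.7 kcal/mol of electronic energy to distort partner B into its transition-state shape at B3LYP-D3(BJ)/def2-SVP in the gas phase. Against those two stands an electronic interaction energy of -17.4 kcal/mol between the two distorted partners at the transition state at B3LYP-D3(BJ)/def2-SVP in the gas phase. The 12.9 kcal/mol of electronic energy to distort partner A, the 6.7 kcal/mol of electronic energy to distort partner B and the electronic interaction energy of -17.4 kcal/mol between them add up to the barrier of 2.2 kcal/mol in electronic energy above the separated molecules at B3LYP-D3(BJ)/def2-SVP in the gas phase. The whole step brings a reaction energy in electronic energy between the minima at the two ends of the path at ωB97M-V/def2-TZVP//B3LYP-D3(BJ)/def2-SVP in the gas phase that comes to -45.7 kcal/mol. The climb itself comes to a 13.8 kcal/mol barrier in electronic energy above the complex of the two partners at ωB97M-V/def2-TZVP//B3LYP-D3(BJ)/def2-SVP in the gas phase. The blind forecast of 13.0 kcal/mol for the barrier in electronic energy above the complex of the two partners at ωB97M-V/def2-TZVP//B3LYP-D3(BJ)/def2-SVP in the gas phase lies 0.8 kcal/mol under the calculated value and counts as a hit.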